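Take the step as drawn: `C=[C:2]([C:8]#N)/[CH:3]=[N:7]/N>>C=[C:2]=[CH:3][N:7](N)[C:8]#N`. On the left, C2 carries three things: a methylene end by a double bond, the cyano group through C8, and C3. C3 is a carbon with one hydrogen, double-bonded to N7, and N7 carries an amino group. On the right the cyano group stands on N7, and C2 stands between two double bonds, one to the methylene carbon and one to C3.

What has to change can be read off the two drawings. N7-C8 forms and C2-C8 breaks. C2-C3 rises to a double bond and C3-N7 drops to a single bond. So the cyano group has to pass from C2 to N7, with C3 between them.

A sceptic then asks where the geometries come from. The saddle point and the minima on both sides were optimised at B3LYP-D3(BJ)/def2-SVP, and at that saddle point the reacting atoms form a ring of four atoms. Every other level here is a single point on those same geometries. Three things have to be known. How high is the barrier at each level? What separates the two ends of the path? And how far does each single point differ from the level of the geometry?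

What follows is electronic energy at B3LYP-D3(BJ)/def2-SVP in the gas phase wherever nothing else is named, with each barrier counted from the minimum at the reactant end of the path. The calculation finds a 79.7 kcal/mol barrier in electronic energy above the minimum at the reactant end of the path at B3LYP-D3(BJ)/def2-SVP in the gas phase. Start the single points with the one that shares its basis set with the level of the geometry: the step shows a 79.9 kcal/mol barrier in electronic energy above the minimum at the reactant end of the path at B3LYP/def2-SVP//B3LYP-D3(BJ)/def2-SVP in the gas phase. Two single points remain, both on a second basis set. One of them brings an 83.5 kcal/mol barrier in electronic energy above the minimum at the reactant end of the path at M06-2X/def2-TZVP//B3LYP-D3(BJ)/def2-SVP in the gas phase. The other has an 83.3 kcal/mol barrier in electronic energy above the minimum at the reactant end of the path at ωB97M-V/def2-TZVP//B3LYP-D3(BJ)/def2-SVP in the gas phase.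

What, then, of the two ends of the path? Those two minima show a reaction energy of 35.7 kcal/mol in electronic energy between the minima at the two ends of the path at B3LYP-D3(BJ)/def2-SVP in the gas phase. The first single point has a reaction energy of 35.5 kcal/mol in electronic energy between the minima at the two ends of the path at B3LYP/def2-SVP//B3LYP-D3(BJ)/def2-SVP in the gas phase. The second brings a reaction energy of 33.8 kcal/mol in electronic energy between the minima at the two ends of the path at M06-2X/def2-TZVP//B3LYP-D3(BJ)/def2-SVP in the gas phase. The third yields a reaction energy of 34.7 kcal/mol in electronic energy between the minima at the two ends of the path at ωB97M-V/def2-TZVP//B3LYP-D3(BJ)/def2-SVP in the gas phase.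

How far does each barrier lie from the one at the level of the geometry, taken in the same order? Going from B3LYP-D3(BJ)/def2-SVP to B3LYP/def2-SVP//B3LYP-D3(BJ)/def2-SVP, in electronic energy in the gas phase, moves the barrier, counted from the minimum at the reactant end of the path, by 0.2 kcal/mol, which counts as about the same. For the next single point, going from B3LYP-D3(BJ)/def2-SVP to M06-2X/def2-TZVP//B3LYP-D3(BJ)/def2-SVP, in electronic energy in the gas phase, raises the barrier, counted from the minimum at the reactant end of the path, by 3.8 kcal/mol. Last, going from B3LYP-D3(BJ)/def2-SVP to ωB97M-V/def2-TZVP//B3LYP-D3(BJ)/def2-SVP, in electronic energy in the gas phase, raises the barrier, counted from the minimum at the reactant end of the path, by 3.7 kcal/mol.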